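`O=[N+]([O-])/[CH:5]=[CH:4]/[CH:2]=[CH2:6].C[N:3]=[O:8]`

Start with the ring of atoms in which the bonds change, and trace it with me: N3, C5, C4, C2, C6, O8, and back to N3. At the saddle point these six reacting atoms form one ring, and the approach is exo. Where do the atoms come from? Four are the carbon chain of the diene `[CH2:6]=[CH:2]/[CH:4]=[CH:5]/[N+](=O)[O-]`, whose C5 end bears the nitro group and whose C6 end is a plain methylene. The other two belong to the nitroso compound `C[N:3]=[O:8]`, with its methyl group on N3. With labels, the whole step is `O=[N+]([O-])/[CH:5]=[CH:4]/[CH:2]=[CH2:6].C[N:3]=[O:8]>>C[N:3]1[C@@H:5]([N+](=O)[O-])[CH:4]=[CH:2][CH2:6][O:8]1`.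

What must happen? You can read it off the drawings. C5-N3 forms and C6-O8 forms. C5-C4 drops to a single bond, and C2-C6 drops to a single bond. C4-C2 rises to a double bond. N3-O8 drops to a single bond. The product is `CN1OCC=C[C@@H]1[N+](=O)[O-]`, and in it nitrogen sits next to the carbon that carries the nitro group.

Now the matter of this hour. The saddle point and the minima on both sides were optimised once, at B3LYP-D3(BJ)/def2-SVP, and every other level is a single point on those structures. How high is the barrier at the geometry's own level? What does each of the other levels give? Before any energy you need the convention: barriers are counted from the separated molecules; unless something else is named they are given in electronic energy, in the gas phase, at B3LYP-D3(BJ)/def2-SVP.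

On the barriers, with the saddle point and the minima on both sides kept as optimised at B3LYP-D3(BJ)/def2-SVP, the barrier in electronic energy above the separated molecules in the gas phase comes to 11.1 kcal/mol at B3LYP-D3(BJ)/def2-SVP, 18.2 kcal/mol at B3LYP/def2-SVP, 18.9 kcal/mol at M06-2X/6-311+G(d,p), 10.0 kcal/mol at PBE0-D3(BJ)/def2-SVP, 19.5 kcal/mol at ωB97X-D/6-311+G(d,p) and 16.6 kcal/mol at ωB97X-D/def2-SVP.

What about the energy of the reaction? At the geometry's own level the calculation finds a -35.8 kcal/mol reaction energy in electronic energy between the separate, relaxed molecules of the two sides at B3LYP-D3(BJ)/def2-SVP in the gas phase. Then you get a -29.4 kcal/mol reaction energy in electronic energy between the separate, relaxed molecules of the two sides at B3LYP/def2-SVP//B3LYP-D3(BJ)/def2-SVP in the gas phase. Next stands a -37.9 kcal/mol reaction energy in electronic energy between the separate, relaxed molecules of the two sides at M06-2X/6-311+G(d,p)//B3LYP-D3(BJ)/def2-SVP in the gas phase. After that comes a -43.1 kcal/mol reaction energy in electronic energy between the separate, relaxed molecules of the two sides at PBE0-D3(BJ)/def2-SVP//B3LYP-D3(BJ)/def2-SVP in the gas phase. The remaining two single points yield a -34.2 kcal/mol reaction energy in electronic energy between the separate, relaxed molecules of the two sides at ωB97X-D/6-311+G(d,p)//B3LYP-D3(BJ)/def2-SVP in the gas phase and a -40.8 kcal/mol reaction energy in electronic energy between the separate, relaxed molecules of the two sides at ωB97X-D/def2-SVP//B3LYP-D3(BJ)/def2-SVP in the gas phase.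

Which way, and by how much, does each level differ in the barrier? Take them in the same order. Set against B3LYP-D3(BJ)/def2-SVP, B3LYP/def2-SVP//B3LYP-D3(BJ)/def2-SVP raises the barrier, counted from the separated molecules, by 7.0 kcal/mol, both in electronic energy in the gas phase. Set against B3LYP-D3(BJ)/def2-SVP, M06-2X/6-311+G(d,p)//B3LYP-D3(BJ)/def2-SVP raises the barrier, counted from the separated molecules, by 7.8 kcal/mol, both in electronic energy in the gas phase. Set against B3LYP-D3(BJ)/def2-SVP, PBE0-D3(BJ)/def2-SVP//B3LYP-D3(BJ)/def2-SVP lowers the barrier, counted from the separated molecules, by 1.1 kcal/mol, both in electronic energy in the gas phase. Set against B3LYP-D3(BJ)/def2-SVP, ωB97X-D/6-311+G(d,p)//B3LYP-D3(BJ)/def2-SVP raises the barrier, counted from the separated molecules, by 8.3 kcal/mol, both in electronic energy in the gas phase. Set against B3LYP-D3(BJ)/def2-SVP, ωB97X-D/def2-SVP//B3LYP-D3(BJ)/def2-SVP raises the barrier, counted from the separated molecules, by 5.4 kcal/mol, both in electronic energy in the gas phase.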